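`C[BH-:8](C)[O+:7]=[C:4]1CCC1`

Boron B8 carries two methyl groups and the hydrogen H8, and it has a formal negative charge. Its neighbour O7 has a formal positive charge and a double bond to C4. C4 belongs to a ring. That ring has four carbon atoms. The step as drawn is `C[BH-:8](C)[O+:7]=[C:4]1CCC1>>C[B:8](C)[O:7][CH:4]1CCC1`. The step drawn here, read from left to right, is a hydride shift from boron to carbon in the Lewis adduct of a borane and a carbonyl compound.

Which bonds must change? The drawing answers that much: B8-H8 breaks and H8-C4 forms, while C4-O7 drops to a single bond. The product carries neither formal charge.

What could be foretold from this alone? The forecaster reasoned that the boron-oxygen link kept H8 close to C4. It argued that hydrogen would tolerate a four-membered arrangement well. It thought that the methyl groups on boron would make the hydride richer in electrons. It judged that a charge-neutralising transfer should keep the transition state low. The forecaster expected a weak boron-hydrogen bond and a carbon-oxygen pi bond to give way to a strong carbon-hydrogen bond and a strong boron-oxygen bond. It reasoned that the loss of charge separation would add to the gain. It thought that the adduct's own stability would temper that gain. It concluded that the step should still run downhill.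

Any number needs its terms stated: the level is ωB97M-V/def2-TZVP//B3LYP-D3(BJ)/def2-SVP in the gas phase and the energies are given in electronic energy, unless something else is named; a barrier is counted from the reactant at its lowest located minimum. How high is the climb, then? The calculation finds an 11.5 kcal/mol barrier in electronic energy above the reactant at its lowest located minimum at ωB97M-V/def2-TZVP//B3LYP-D3(BJ)/def2-SVP in the gas phase. The blind forecast of 9.0 kcal/mol for the barrier in electronic energy above the reactant at its lowest located minimum at ωB97M-V/def2-TZVP//B3LYP-D3(BJ)/def2-SVP in the gas phase was 2.5 kcal/mol too low.

Does that figure hang on the method? On the geometries optimised at B3LYP-D3(BJ)/def2-SVP, the saddle point's and those of the minima on both sides, the barrier in electronic energy above the reactant at its lowest located minimum in the gas phase comes to 12.4 kcal/mol at B3LYP-D3(BJ)/def2-SVP, 12.5 kcal/mol at B3LYP-D3(BJ)/6-31G(d), 12.4 kcal/mol at B3LYP-D3(BJ)/def2-TZVP and 11.5 kcal/mol at ωB97M-V/def2-TZVP. How far does a change of basis set alone carry the number? Going from B3LYP-D3(BJ)/def2-SVP to B3LYP-D3(BJ)/6-31G(d)//B3LYP-D3(BJ)/def2-SVP, in electronic energy in the gas phase, moves the barrier, counted from the reactant at its lowest located minimum, by 0.1 kcal/mol, which counts as about the same. Next, going from B3LYP-D3(BJ)/def2-SVP to B3LYP-D3(BJ)/def2-TZVP//B3LYP-D3(BJ)/def2-SVP, in electronic energy in the gas phase, moves the barrier, counted from the reactant at its lowest located minimum, by 0.0 kcal/mol, which counts as about the same.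

Where does the step lead? The step has a -40.7 kcal/mol reaction energy in electronic energy between the minima at the two ends of the path at ωB97M-V/def2-TZVP//B3LYP-D3(BJ)/def2-SVP in the gas phase. It also has a -40.7 kcal/mol reaction energy in electronic energy between the minima at the two ends of the path at B3LYP-D3(BJ)/def2-SVP in the gas phase. Next comes a -40.7 kcal/mol reaction energy in electronic energy between the separate, relaxed molecules of the two sides at ωB97M-V/def2-TZVP//B3LYP-D3(BJ)/def2-SVP in the gas phase. The blind forecast of -30.0 kcal/mol for the reaction energy in electronic energy between the separate, relaxed molecules of the two sides at ωB97M-V/def2-TZVP//B3LYP-D3(BJ)/def2-SVP in the gas phase was 10.7 kcal/mol too high.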